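`COC(OC)[C:4]1=[CH:9][C@H:2](C)[S:7](=O)(=O)[CH2:3]1`

The question is what becomes of the bonds C2-S7 and C3-S7 in `COC(OC)[C:4]1=[CH:9][C@H:2](C)[S:7](=O)(=O)[CH2:3]1>>COC(OC)[C:4](/[CH:9]=[CH:2]\C)=[CH2:3].O=[S:7]=O`, and how high the barrier of this step is.

As drawn, from left to right, this step is a cheletropic loss of sulfur dioxide from a 3-sulfolene to a diene.

Two bonds have to break, C2-S7 and C3-S7, and both of them end at the sulfur atom S7. Of the remaining changes, C2-C9 rises to a double bond, C4-C3 rises to a double bond, and C9-C4 drops to a single bond. No bond forms between atoms that were unbonded in the reactant.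

The reactant is a sulfone with a five-membered ring. The ring runs from S7 to C2, on to C9 and C4, then to C3 and back to S7. S7 carries two oxygen atoms, each joined to it by a double bond. C2 carries a methyl group and one hydrogen, and it is a stereocentre with its configuration fixed in the drawing. C3 is a ring methylene carbon. C9 carries one hydrogen. C4 carries no hydrogen; its substituent is a dimethoxymethyl group, a carbon bearing one hydrogen and two methoxy groups. That group stands outside the ring, and none of its bonds is among those that change.

The step turns one molecule into two. One is sulfur dioxide `O=[S:7]=O`, in which S7 keeps both oxygen atoms and now has neither carbon neighbour. The other is the open-chain diene `[CH2:3]=[C:4](/[CH:9]=[CH:2]\C)C(OC)OC`. In it C3 is a terminal methylene carbon, and C2 has ceased to be a stereocentre, its methyl group drawn cis to C4 across the new double bond. C4 still bears the dimethoxymethyl group.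

On geometries from B3LYP-D3(BJ)/def2-SVP throughout: electronic energies in the gas phase, with barriers from the reactant at its lowest located minimum. Between B3LYP-D3(BJ)/def2-SVP and B3LYP-D3(BJ)/def2-TZVP this step's barrier moves by +5.9 kcal/mol: from 23.3 kcal/mol to 29.2 kcal/mol. The 477 steps of its class computed alike show +5.2 kcal/mol in the median for that change, eight of ten between +3.7 kcal/mol and +6.3 kcal/mol: this step lies inside that span. A next step of this class computed alike: its barrier at B3LYP-D3(BJ)/def2-SVP plus the class's median, give or take 1.5 kcal/mol, is what to expect at B3LYP-D3(BJ)/def2-TZVP: it held in eight of ten or more of these steps. For this step the sum is 28.5 kcal/mol and the barrier at B3LYP-D3(BJ)/def2-TZVP 29.2 kcal/mol: 0.7 kcal/mol apart, within the allowance. With the geometries unchanged, a better level, ωB97M-V/def2-TZVP, gives this step a barrier of 39.2 kcal/mol.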